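`CC(=O)OC[C:8](=[CH2:7])[N-:2][N+:9]#[C:4]C`

The bonds to be made and broken among C4, C7, C8, N2 and N9 can be read straight off the drawn step: `CC(=O)OC[C:8](=[CH2:7])[N-:2][N+:9]#[C:4]C>>CC(=O)OC[C:8]1=[N:2][N:9]=[C:4](C)[CH2:7]1`. The step drawn here, read from left to right, is a 1,5-electrocyclisation of an N-vinyl nitrile imine.

A synthetic chemist goes through this with a pencil, atom by atom. The reactant is an open chain. Start at the alkene end: C7 is a terminal methylene with two hydrogens, double-bonded to C8. C8 carries the acetoxymethyl group, a methylene linked through oxygen to an acetyl group, and C8 is also bonded to N2. N2 has a formal negative charge and is bonded to C8 and N9 alone. N9 has a formal positive charge and is triply bonded to C4. C4 bears a methyl group and closes the chain.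

The product is a neutral five-membered ring holding two adjacent nitrogen atoms. Its ring runs C8, N2, N9, C4, C7 and back to C8.

The one bond that has to be made is C4-C7: a new bond closes between the methylene end of the alkene and the carbon at the other end of the chain. No bond breaks outright in the drawing. Three bonds change their drawn order. C8-C7 drops to a single bond. N2-C8 rises to a double bond. C4-N9 goes from a triple bond to a double bond. N2-N9 is drawn as a single bond on both sides of the arrow.

The bookkeeping balances at every reacting atom. C4, C7 and C8 each have four bonds on both sides of the arrow. N2 goes from two bonds to three, N9 goes from four bonds to three, and both formal charges are gone.

In the product, C7 stands in the ring as a methylene between C4 and C8, still with its two hydrogens. C8 keeps the acetoxymethyl group and C4 keeps the methyl group, each on a ring carbon double-bonded to nitrogen. The ester group stands one carbon away from C8, and none of its bonds is among those that change.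

At B3LYP-D3(BJ)/def2-SVP in the gas phase: electronic energies, counted from the minimum at the reactant end of the path; a bond's progress is the share made of its change in Wiberg bond order between the path's two ends. The step has a barrier of 16.7 kcal/mol and a reaction energy of -40.3 kcal/mol. The saddle point in numbers: C4-C7 2.42 Å (bond order 0.33). There the forming bond has come 26% of its way; in its class, 104 steps computed alike, the median is 26% and eight of ten lie between 25% and 28%: this step lies at that median. These steps split at their median reaction energy, -39.9 kcal/mol: the more downhill half has its saddle points at a median of 26%, the other half at 27%: within a point of each other: in this class the two halves do not part; this step is of the more downhill half. Three classes computed alike, in the order of their median reaction energies, each with that median and with the median of how far the bonds have come at its saddle points: this step's own class, 104 steps: -39.9 kcal/mol, 26%; 126 steps of the kind a Chapman rearrangement: -18.7 kcal/mol, 46%; 37 steps of the kind a five-centre loss of nitrous acid from a nitroalkane: +18.9 kcal/mol, 61%. Within 2 points of the median of this step's class: there lie eight of ten or more of its steps, and so much a next step of the class has to allow for. On the same geometries the more reliable ωB97M-V/def2-TZVP gives this step a reaction energy of -51.3 kcal/mol. At ωB97M-V/def2-TZVP the median reaction energy for this step's class would be about -51 kcal/mol in place of -39.9 kcal/mol.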